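`CC/[CH:6]=[N+:3](/C)[O-:7].CO[CH:4]=[CH2:5]`

In the reactant on the left, an ethyl group sits on C6 and a methyl group on N3, while in the reactant on the right a methoxy group sits on C4 and C5 is an unsubstituted methylene end: `CC/[CH:6]=[N+:3](/C)[O-:7].CO[CH:4]=[CH2:5]>>CC[C@H:6]1[N:3](C)[O:7][CH2:5][C@H:4]1OC`. N3 carries a formal positive charge, O7 a formal negative charge, and C6 is double-bonded to N3. As drawn, from left to right, this step is a 1,3-dipolar cycloaddition of a nitrone to an alkene. Two bonds form, C6-C4 and O7-C5, and a new five-membered ring closes through N3. C6-N3 and C4-C5 each drop to a single bond.

The forecaster reasoned that the methoxy group would raise the highest occupied orbital of the alkene toward a good match with the lowest unoccupied orbital of the dipole. The forecaster expected this match to keep the barrier on the low side, with some cost where the ethyl group on C6 meets the methoxy group on C4. The forecaster reasoned that two sigma bonds replacing two pi bonds should make the step strongly downhill. It judged that the loss of the dipole's own stabilization should offset this gain only in part.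

Energies are given in electronic energy at ωB97M-V/def2-TZVP//B3LYP-D3(BJ)/def2-SVP in the gas phase and a barrier is counted from the separated molecules, unless something else is named. The transition state computed for this step is the exo one; the endo one lies lower in energy. The calculation gives a barrier of 23.4 kcal/mol in electronic energy above the separated molecules at ωB97M-V/def2-TZVP//B3LYP-D3(BJ)/def2-SVP in the gas phase. The blind forecast of 13.0 kcal/mol for the barrier in electronic energy above the separated molecules at ωB97M-V/def2-TZVP//B3LYP-D3(BJ)/def2-SVP in the gas phase turned out 10.4 kcal/mol too low.

The same saddle point carries other numbers once the kind of energy changes. With the zero-point term the count stands at a barrier of 24.6 kcal/mol in electronic energy with zero-point energy above the separated molecules at ωB97M-V/def2-TZVP//B3LYP-D3(BJ)/def2-SVP in the gas phase. For enthalpy, the barrier, counted from the separated molecules, moves by 0.4 kcal/mol when enthalpy takes the place of electronic energy at B3LYP-D3(BJ)/def2-SVP in the gas phase: the two values count as about the same. In free energy, the barrier, counted from the separated molecules, rises by 14.1 kcal/mol when free energy (harmonic, 1 atm) takes the place of electronic energy at B3LYP-D3(BJ)/def2-SVP in the gas phase. Low modes after Grimme give a barrier of 37.9 kcal/mol in free energy (low modes after Grimme, 1 atm) above the separated molecules at ωB97M-V/def2-TZVP//B3LYP-D3(BJ)/def2-SVP in the gas phase. The standard state of a free energy for dissolved species is the reference concentration, a molar one, at which each molecule is counted, in place of the reference pressure of a gas. On that molar footing the harmonic treatment has a barrier of 35.6 kcal/mol in free energy (harmonic, 1 M) above the separated molecules at ωB97M-V/def2-TZVP//B3LYP-D3(BJ)/def2-SVP in the gas phase. The low-mode treatment at the same standard state has a barrier of 36.0 kcal/mol in free energy (low modes after Grimme, 1 M) above the separated molecules at ωB97M-V/def2-TZVP//B3LYP-D3(BJ)/def2-SVP in the gas phase.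

The count can also start at the complex that the two partners form. From that zero the computed saddle point stands at a barrier of 29.1 kcal/mol in electronic energy above the complex of the two partners at ωB97M-V/def2-TZVP//B3LYP-D3(BJ)/def2-SVP in the gas phase. In free energy the same zero carries a barrier of 33.7 kcal/mol in free energy (harmonic, 1 M) above the complex of the two partners at ωB97M-V/def2-TZVP//B3LYP-D3(BJ)/def2-SVP in the gas phase. Counted from the complex of the two partners the barrier in electronic energy at B3LYP-D3(BJ)/def2-SVP in the gas phase is 8.3 kcal/mol higher than counted from the separated molecules. One caution: in a basis of this size each partner borrows the other's basis functions once the two are close, which lowers the complex and the transition state by a few kcal/mol against the separated molecules (basis-set superposition).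

Where does the step lead? The path closes with a -18.7 kcal/mol reaction energy in electronic energy between the minima at the two ends of the path at ωB97M-V/def2-TZVP//B3LYP-D3(BJ)/def2-SVP in the gas phase. The same two minima carry a -12.8 kcal/mol reaction energy in electronic energy between the minima at the two ends of the path at B3LYP-D3(BJ)/def2-SVP in the gas phase. The overall step has a -26.1 kcal/mol reaction energy in electronic energy between the separate, relaxed molecules of the two sides at ωB97M-V/def2-TZVP//B3LYP-D3(BJ)/def2-SVP in the gas phase. The blind forecast of -35.0 kcal/mol for the reaction energy in electronic energy between the separate, relaxed molecules of the two sides at ωB97M-V/def2-TZVP//B3LYP-D3(BJ)/def2-SVP in the gas phase turned out 8.9 kcal/mol too low.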